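I have `C#Cc1ccc(C(F)(F)F)cc1` and `CSO` together: which carbon of the triple bond ends up carrying the sulfur?

Start with what the two routes have in common, and then ask where they part. The partners are the same in both, and with labels they read `FC(F)(F)c1ccc([C:2]#[CH:9])cc1` and `C[S:3][OH:7]`. C2 carries the ring with the trifluoromethyl group, and C9 carries a hydrogen of its own. S3 carries the methyl group and O7, and O7 carries H7. On either route two bonds form and one breaks, all in the same step: O7-H7 breaks, H7 goes to one carbon of the triple bond, S3 goes to the other, S3-O7 rises from a single to a double bond, and C2-C9 ends as a double bond. O7 stays on S3 throughout.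

The fork lies in which carbon takes which atom. On the sulfur at less substituted carbon path, `FC(F)(F)c1ccc([C:2]#[CH:9])cc1.C[S:3][OH:7]>>C[S@:3](/[CH:9]=[CH:2]/c1ccc(C(F)(F)F)cc1)=[O:7]`, C9-S3 forms and C2-H7 forms, giving `C[S@@](=O)/C=C/c1ccc(C(F)(F)F)cc1`. On the sulfur at more substituted carbon path, `FC(F)(F)c1ccc([C:2]#[CH:9])cc1.C[S:3][OH:7]>>C[S@@:3]([C:2](c1ccc(C(F)(F)F)cc1)=[CH2:9])=[O:7]`, C2-S3 forms and C9-H7 forms, giving `[CH2:9]=[C:2](c1ccc(C(F)(F)F)cc1)[S@:3](C)=[O:7]`, with a methylene end at C9. Two questions stand open. How far has each bond come at its transition state? And how high does each saddle point stand?

Progress along a bond needs a yardstick: the bond orders are of Wiberg's kind, in the IAO basis, at B3LYP-D3(BJ)/def2-SVP.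

Take the route that puts sulfur on C9. The calculation finds lengths of 1.50 Å for C2-H7 and 2.33 Å for C9-S3 and 1.13 Å for O7-H7 at the transition state of the sulfur at less substituted carbon path. In terms of bond order, C2-H7 has made 34% of its change in bond order, and C9-S3 has made 48% of its change in bond order.

Now the route that puts sulfur on C2, with the roles of the two carbons swapped. Here the optimised structure has lengths of 1.46 Å for C9-H7 and 2.39 Å for C2-S3 and 1.15 Å for O7-H7 at the transition state of the sulfur at more substituted carbon path. Read the same way, C9-H7 has made 37% of its change in bond order, and C2-S3 has made 43% of its change in bond order.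

Next come the heights of the two saddle points. The setting, unless another is named: electronic energy, ωB97M-V/def2-TZVP//B3LYP-D3(BJ)/def2-SVP, the gas phase, with a barrier measured from the separated molecules. In the calculation, going from the sulfur at more substituted carbon path to the sulfur at less substituted carbon path raises the barrier in electronic energy above the separated molecules at ωB97M-V/def2-TZVP//B3LYP-D3(BJ)/def2-SVP in the gas phase by 2.1 kcal/mol, from 12.4 kcal/mol to 14.5 kcal/mol. On the fork itself, the sulfur at more substituted carbon path is favoured over the sulfur at less substituted carbon path, of the paths computed.

What do the two transition states look like side by side? Where along the reaction does each one stand? The transition state is early in both paths. How does the travelling hydrogen stand between O7 and its new carbon? At the transition state of the sulfur at more substituted carbon path, O7-H7 and C9-H7 are about equally far along, and at the transition state of the sulfur at less substituted carbon path, O7-H7 and C2-H7 are about equally far along. For the bond that both routes break, the two paths are about the same in the O7-H7 distance and the share of its change in bond order that O7-H7 has made, all at the transition state.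

What about the two products? The reaction energy in electronic energy between the separate, relaxed molecules of the two sides at ωB97M-V/def2-TZVP//B3LYP-D3(BJ)/def2-SVP in the gas phase on the sulfur at more substituted carbon path, -31.3 kcal/mol, and that on the sulfur at less substituted carbon path, -31.2 kcal/mol, are about the same. Finally, the same two saddle points, reckoned once more: the barrier in electronic energy above the separated molecules at B3LYP-D3(BJ)/def2-SVP in the gas phase on the sulfur at less substituted carbon path, 9.1 kcal/mol, is higher than that on the sulfur at more substituted carbon path, 6.2 kcal/mol.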